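`COc1ccc(/[C:3]([CH3:6])=[CH:4]/[C:7](C)=[O:5])cc1`

Notes to self on this enone: drawing first, energies later. C3 carries a methyl group, C6, and an aryl ring with a methoxy group para to the point of attachment. Next door, C4 is a vinylic carbon with one hydrogen on it. C7 carries the carbonyl oxygen O5 and a second methyl group. C6 and C7 stand cis across the C3-C4 double bond as drawn.

The step as drawn: `COc1ccc(/[C:3]([CH3:6])=[CH:4]/[C:7](C)=[O:5])cc1>>COc1ccc([C:3](=[CH2:6])/[CH:4]=[C:7](/C)[OH:5])cc1`.

As drawn, from left to right, this step is a [1,5] sigmatropic shift of hydrogen from a methyl group, cis to the carbonyl group, to the oxygen of an enone or enal, giving a dienol.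

Bookkeeping from the two structures: H6 leaves C6 and ends up on O5, so H6-C6 breaks and H6-O5 forms. C6-C3 rises to a double bond, and so does C4-C7. C3-C4 drops to a single bond, and so does C7-O5. Two questions come out of that: how high is the saddle point between these structures, and where does the product sit relative to the reactant?

The forecaster reasoned that a hydrogen shift with no catalyst in the gas phase would be intrinsically costly. It pictured the migrating hydrogen partly bonded to both carbon and oxygen at the top of the climb. It thought the aryl ring on C3 would do little to ease that passage because the ring would stand outside the bond changes. For the energy of the product, the forecaster reasoned that an enol should lie above its carbonyl form because a carbon-oxygen double bond should be stronger than a carbon-carbon double bond. It expected the conjugated aryl-diene system of the dienol to offset part of that penalty.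

To fix the convention, the level is ωB97M-V/def2-TZVP//B3LYP-D3(BJ)/def2-SVP in the gas phase, the energies are given in electronic energy and a barrier is counted from the reactant at its lowest located minimum, unless something else is named.

The calculation finds for this hydrogen transfer a barrier that comes to 28.2 kcal/mol above the reactant at its lowest located minimum, in electronic energy at ωB97M-V/def2-TZVP//B3LYP-D3(BJ)/def2-SVP in the gas phase. The blind forecast of 40.0 kcal/mol for the barrier in electronic energy above the reactant at its lowest located minimum at ωB97M-V/def2-TZVP//B3LYP-D3(BJ)/def2-SVP in the gas phase turned out 11.8 kcal/mol too high.

Other levels on those geometries come next. Level after level on the same structures (the saddle point and the minima on both sides, from B3LYP-D3(BJ)/def2-SVP), the barrier in electronic energy above the reactant at its lowest located minimum in the gas phase reads 26.0 kcal/mol at B3LYP-D3(BJ)/def2-SVP, 29.4 kcal/mol at B3LYP-D3(BJ)/6-31G(d), 26.8 kcal/mol at B3LYP-D3(BJ)/def2-TZVP, 27.9 kcal/mol at M06-2X/def2-TZVP and 28.2 kcal/mol at ωB97M-V/def2-TZVP. Taking the shifts one at a time, set against B3LYP-D3(BJ)/def2-SVP, B3LYP-D3(BJ)/6-31G(d)//B3LYP-D3(BJ)/def2-SVP raises the barrier, counted from the reactant at its lowest located minimum, by 3.4 kcal/mol; both barriers are in electronic energy in the gas phase. Next in the row, set against B3LYP-D3(BJ)/def2-SVP, B3LYP-D3(BJ)/def2-TZVP//B3LYP-D3(BJ)/def2-SVP moves the barrier, counted from the reactant at its lowest located minimum, by 0.8 kcal/mol: the two values count as about the same; both barriers are in electronic energy in the gas phase. Set against B3LYP-D3(BJ)/def2-SVP, M06-2X/def2-TZVP//B3LYP-D3(BJ)/def2-SVP raises the barrier, counted from the reactant at its lowest located minimum, by 1.9 kcal/mol; both barriers are in electronic energy in the gas phase.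

Solvent comes last. At B3LYP-D3(BJ)/def2-SVP, in electronic energy, a conductor-like polarizable continuum model of acetonitrile in place of the gas phase raises the barrier, counted from the reactant at its lowest located minimum, by 1.3 kcal/mol. At B3LYP-D3(BJ)/def2-SVP, in electronic energy, the SMD (solvation model based on density) continuum model of acetonitrile in place of the gas phase raises the barrier, counted from the reactant at its lowest located minimum, by 1.1 kcal/mol. The second solvent adds two entries. At B3LYP-D3(BJ)/def2-SVP, in electronic energy, a conductor-like polarizable continuum model of toluene in place of the gas phase moves the barrier, counted from the reactant at its lowest located minimum, by 0.7 kcal/mol: the two values count as about the same. Likewise, at B3LYP-D3(BJ)/def2-SVP, in electronic energy, the SMD (solvation model based on density) continuum model of toluene in place of the gas phase moves the barrier, counted from the reactant at its lowest located minimum, by 0.6 kcal/mol: the two values count as about the same.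

Now to where the step leads. The step has a reaction energy that comes to 11.1 kcal/mol between the minima at the two ends of the path, in electronic energy at B3LYP-D3(BJ)/def2-SVP in the gas phase. It shows a reaction energy that comes to 9.1 kcal/mol between the minima at the two ends of the path, in electronic energy at ωB97M-V/def2-TZVP//B3LYP-D3(BJ)/def2-SVP in the gas phase. It also has a reaction energy that comes to 9.1 kcal/mol between the reactant and the product, each at its lowest located minimum, in electronic energy at ωB97M-V/def2-TZVP//B3LYP-D3(BJ)/def2-SVP in the gas phase. The blind forecast of 10.0 kcal/mol for the reaction energy in electronic energy between the reactant and the product, each at its lowest located minimum at ωB97M-V/def2-TZVP//B3LYP-D3(BJ)/def2-SVP in the gas phase turned out 0.9 kcal/mol too high, which counts as a hit.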